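In `Fc1c(F)c(F)c([C:1]2=[CH:8][CH:3]=[CH:6][C@H:5]2[SiH3:4])c(F)c1F>>Fc1c(F)c(F)c([C:1]2=[CH:5][C@H:6]([SiH3:4])[CH:3]=[CH:8]2)c(F)c1F`, a pentafluorophenyl group stands on C1 and a silyl group on C5, and C1 and C5 are ring neighbours. The step drawn here, read from left to right, is a [1,5]-sigmatropic shift of a silyl group around a cyclopentadiene ring. The ring of the reactant holds five carbons, joined in the sequence C1, C8, C3, C6, C5 and back to C1. Double bonds are drawn between C1 and C8 and between C3 and C6, with the single bond C3-C8 linking them. C5 is the one saturated ring carbon; it bears a hydrogen and the silicon atom Si4, which carries three hydrogens of its own. C1 bears no hydrogen: its substituent is the aryl ring, with fluorine on all five of the remaining aryl positions. C8, C3 and C6 bear one hydrogen each and nothing else. The two ring neighbours of C5 are therefore C1, with the aryl group, and C6, with a hydrogen. Silicon changes its carbon partner in this step: Si4-C5 breaks and Si4-C6 forms, so the silyl group ends on the ring neighbour of C5 that carries no aryl group. Four ring bonds change their order in the same step. C5-C1 rises to a double bond and C3-C8 rises to a double bond, while C6-C3 drops to a single bond and C8-C1 drops to a single bond. The aryl group stays on C1. What is new in the product `Fc1c(F)c(F)c([C:1]2=[CH:5][C@H:6]([SiH3:4])[CH:3]=[CH:8]2)c(F)c1F` is a saturated C6, bearing a hydrogen and the silyl group, and a C5 that bears a hydrogen alone and belongs to a double bond with C1. Both barriers are electronic energies in the gas phase, counted from the reactant at its lowest located minimum, on geometries from B3LYP-D3(BJ)/def2-SVP. 14.8 kcal/mol at B3LYP-D3(BJ)/def2-SVP, 12.7 kcal/mol at ωB97M-V/def2-TZVP: this step's barrier moves by -2.1 kcal/mol between the two. Of its class 212 steps are computed alike: for them that move has a median of -1.7 kcal/mol, and eight of ten lie between -2.6 kcal/mol and -1.3 kcal/mol: this step lies inside that span. The barrier at B3LYP-D3(BJ)/def2-SVP with the class's median added came within 0.9 kcal/mol of the barrier at ωB97M-V/def2-TZVP in eight of ten or more of these steps: allow for as much on a next step of the class. For this step the sum is 13.1 kcal/mol and the barrier at ωB97M-V/def2-TZVP 12.7 kcal/mol: 0.4 kcal/mol apart, within the allowance.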